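Which bonds have to be made and broken when `C[C:3]#[N+:6][N-:2]/[C:4](C)=[N:9]/c1ccccc1F>>C[c:3]1[n:6][n:2][c:4](C)[n:9]1-c1ccccc1F` is read from left to right?

The one bond to make is C3-N9, which joins carbon C3 to nitrogen N9. As drawn, from left to right, this step is a ring closure of an N-imidoyl nitrile imine to a 4H-1,2,4-triazole. The other changes lie in the order of bonds already present; the step as drawn breaks none.

Start with the reactant, an open chain. C3-N6 is a triple bond, with a methyl group on C3 and the formal positive charge on N6. The formal negative charge stands on N2, and N2-C4 is a single bond. C4-N9 is a double bond, C4 carries the second methyl group, and N9 carries a fluorophenyl ring whose fluorine is ortho to N9.

Now the product, a neutral molecule with a ring of five members, three of them nitrogen atoms. Write that ring with alternating single and double bonds. The new bond C3-N9 closes the ring, and C3-N6 is now a double bond. N2-C4 rises to a double bond, and C4-N9 drops to a single bond. The formal charges on N6 and N2 are gone.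

In this class one molecule becomes another; everything here is at B3LYP-D3(BJ)/def2-SVP in the gas phase, the geometries and harmonic frequencies too; both reaction energies are differences between the reactant and the product, each at its lowest located minimum, product side less reactant side. This step's reaction energy: -50.3 kcal/mol in electronic energy, -48.0 kcal/mol with zero-point energy; the correction is +2.3 kcal/mol. Every vibration keeps some energy even at absolute zero, its zero-point energy; the number of molecules stays the same, so no free motion is traded for vibration: the correction comes from vibrations that have grown stiffer or softer. Class aside, over 14,077 computed steps in which one molecule becomes another, none larger than 26 non-hydrogen atoms, the corrections have their median at 0.0 kcal/mol; -0.9 kcal/mol to +1.8 kcal/mol holds four in five; for any such step of a class not counted here the electronic reaction energy stands as the estimate; margin 1.8 kcal/mol. For the 33 steps counted in this class alone the correction has a median of +2.3 kcal/mol and spans +2.1 kcal/mol to +2.9 kcal/mol in four cases of five; this step lies inside that range. Knowing the class sharpens the estimate: add 2.3 kcal/mol to the electronic reaction energy of a further step to reach the one with zero-point energy, margin 0.6 kcal/mol, that range's farthest reach from its median; it is the correction's spread that the margin measures: how accurate the reaction energy is at this level is another matter. This step by the coarser rule: -50.3 kcal/mol unchanged, against -48.0 kcal/mol from the calculation, a gap of 2.3 kcal/mol, outside that rule's margin of 1.8 kcal/mol. With the class's median, -50.3 kcal/mol plus 2.3 kcal/mol, the estimate for this step, -48.0 kcal/mol, meets the computed value to the tenth; on this step the class's rule is the closer of the two. This step's electronic reaction energy is better taken from ωB97M-V/def2-TZVP, which on the same geometries gives -57.4 kcal/mol.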